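`c1cncc([C:2](=[O:9])[CH2:5][B:6]2OCCCO2)c1`

B6-O9 must be made and B6-C5 must be broken in this reaction: `c1cncc([C:2](=[O:9])[CH2:5][B:6]2OCCCO2)c1>>c1cncc([C:2]([O:9][B:6]2OCCCO2)=[CH2:5])c1`. As drawn, from left to right, this step is a 1,3-shift of boron from carbon to oxygen in an alpha-boryl ketone.

What is the reactant? It is a ketone. Its carbonyl carbon, C2, is double-bonded to O9 and also bears a pyridine ring and the methylene carbon C5. One ring carbon separates the point of attachment from the ring nitrogen. C5 bears two hydrogens and is bonded to B6.

What sits at boron? B6 is a member of a six-membered ring of boron, two oxygens and three methylene carbons. Both ring oxygens are bonded to B6, and the three carbons form a chain between them. With C5 as its third partner, B6 has three bonds in the reactant.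

How are the reacting atoms connected? They form an open chain, B6, C5, C2, O9, with O9 three bonds away from B6.

Which bonds change along that chain? B6-O9 forms, and B6-C5 breaks. C5-C2 rises to a double bond, and C2-O9 drops to a single bond.

What is new in the product? C5 is now a methylene end, double-bonded to C2. C2 bears O9 and the pyridine ring. O9 links C2 to B6, and B6 now bears three oxygens.

Both barriers count from the reactant at its lowest located minimum, at B3LYP-D3(BJ)/def2-SVP in the gas phase, with geometries and harmonic frequencies of that level; in this class one molecule passes through the saddle point. Vibrations keep half a quantum each even at absolute zero: the zero-point energy; its change on the way to the saddle point goes into the barrier. On this step a correction of -1.7 kcal/mol links the electronic barrier, 28.5 kcal/mol, to the barrier with zero-point energy, 26.8 kcal/mol. In the 88 steps counted for this class the median correction is -1.4 kcal/mol, four in five from -2.0 kcal/mol to -0.1 kcal/mol; this step's correction lies inside that range. The rule to carry over: electronic barrier less 1.4 kcal/mol gives the barrier with zero-point energy, within 1.3 kcal/mol for at least four in five counted steps. For this step the median correction gives 27.1 kcal/mol, the computed barrier 26.8 kcal/mol: a gap of 0.3 kcal/mol, inside the margin.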